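`Clc1cccc([N:4]=[N+:3]=[N-:2])c1.C1[CH:1]=[CH:6]1>>Clc1cccc([N:4]2[N:3]=[N:2][C@H:6]3C[C@@H:1]23)c1`

`CC(C)(C)[N:4]=[N+:3]=[N-:2].C1[CH:1]=[CH:6]1>>CC(C)(C)[N:4]1[N:3]=[N:2][C@@H:6]2C[C@H:1]12`

One class holds both reactions shown: taken from left to right as drawn, either one is a 1,3-dipolar cycloaddition of an azide to an alkene.

The single change between the two reactions is the group on N4: the 3-chlorophenyl member carries a benzene ring with one chlorine atom there, and the tert-butyl member carries a carbon bearing three methyl groups. The left-hand side of each reaction holds two separate molecules: an organic azide, with the nitrogen chain N4, N3, N2 ending at N2, and cyclopropene, whose three-membered ring contains the double bond C1-C6 and a methylene carbon. The right-hand side holds one bicyclic molecule. Two bonds are new there, N4-C1 and N2-C6, and they close a five-membered ring of N4, N3, N2, C6 and C1. This ring shares C1-C6 with the three-membered ring. C1-C6 drops to a single bond, N4-N3 drops to a single bond, and the formal charges on N3 and N2 are gone. On each side the changed group sits directly on N4, an atom whose bonds change: N4 is the end of the azide chain on the left-hand side and a ring atom on the right-hand side. In the 3-chlorophenyl member the chlorine atom stands meta to N4 on the benzene ring.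

The four numbers rest on the structures optimised at B3LYP-D3(BJ)/def2-SVP; for both members the reaction energy is taken between the separate, relaxed molecules of the two sides, right-hand side less left-hand side; two reaction energies within 1.0 kcal/mol of each other are too close to call; otherwise the more negative one is named as the lower; only the level changes; the reaction energies stay electronic and in the gas phase.

At B3LYP/def2-SVP, -48.8 kcal/mol is computed as the reaction energy of the 3-chlorophenyl member, -45.8 kcal/mol as that of the tert-butyl member: a difference of 3.0 kcal/mol, and the 3-chlorophenyl member lies lower.

For the reaction energy at B3LYP-D3(BJ)/def2-SVP the calculation returns -54.5 kcal/mol for the 3-chlorophenyl member and -52.2 kcal/mol for the tert-butyl member; the difference comes to 2.3 kcal/mol, and the lower value belongs to the 3-chlorophenyl member.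

Run the tert-butyl member's reaction forwards and the 3-chlorophenyl member's backwards, on paper: the energy of that exchange is the tert-butyl member's reaction energy less the 3-chlorophenyl member's.

On going from B3LYP/def2-SVP to B3LYP-D3(BJ)/def2-SVP the reaction energy of the 3-chlorophenyl member shifts by -5.7 kcal/mol, the one of the tert-butyl member by -6.4 kcal/mol; with its sign, the difference is +3.0 kcal/mol before and +2.3 kcal/mol after the change, 0.7 kcal/mol apart.

For 490 pairs from 505 reactions of the class, a pair's difference changes by a median of 0.7 kcal/mol, against 7.2 kcal/mol for a reaction energy alone, both as sizes; in eight pairs out of ten the change is 1.2 kcal/mol or less; of 353 pairs with a lower member at B3LYP/def2-SVP, that member is still the lower at B3LYP-D3(BJ)/def2-SVP in 310, the other one in none, and the call is too close in 43; that count includes this pair.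

For one more pair from the class, estimate the difference at B3LYP-D3(BJ)/def2-SVP by the one at B3LYP/def2-SVP; eight times out of ten the two lie within 1.2 kcal/mol; the lower member stays the lower in 310 of 353 pairs that can be ranked; single reaction energies are shifted at least twice as much, 7.2 kcal/mol against 0.7 kcal/mol in the median; the accuracy of either level is not what these counts test.

In this pair the difference changes by 0.7 kcal/mol, within the rule's 1.2 kcal/mol; and the 3-chlorophenyl member keeps the lower reaction energy from B3LYP/def2-SVP to B3LYP-D3(BJ)/def2-SVP.

How often such an estimate holds was counted on some computed cases of the class; for further cases it may hold less often.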